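Two bonds have to be made in `Clc1ccc([C:10]([CH:8]=[C:2]=[O:3])=[O:6])cc1.C[C:5](C(F)(F)F)=[O:4]>>C[C@@:5]1(C(F)(F)F)[O:6][C:10](c2ccc(Cl)cc2)=[CH:8][C:2](=[O:3])[O:4]1`, O6-C5 and C2-O4, and O6-C10, C8-C2 and C5-O4 each drop to a single bond. As drawn, from left to right, this step is a [4+2] cycloaddition of an alpha-oxoketene with a carbonyl compound to a 1,3-dioxin-4-one.

The oxoketene `[O:3]=[C:2]=[CH:8][C:10](=[O:6])c1ccc(Cl)cc1` supplies four of the reacting atoms in an unbranched run: O6, C10, C8 and C2. O6 is the ketone oxygen, doubly bonded to C10, and C10 also carries a para-chlorophenyl ring. A single bond joins C10 to C8, which bears one hydrogen. C8 is doubly bonded to the ketene carbon C2, and C2 is doubly bonded in turn to O3. The carbonyl compound `C[C:5](=[O:4])C(F)(F)F` supplies the other two reacting atoms: its carbonyl carbon C5 and its oxygen O4, doubly bonded to each other. C5 carries a methyl group and a trifluoromethyl group.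

The new links run crosswise between the two molecules: the ketone oxygen O6 goes to the carbonyl carbon C5, and the carbonyl oxygen O4 goes to the ketene carbon C2. C10-C8 rises to a double bond. No bond of the aryl ring, the methyl group or the trifluoromethyl group changes.

The new ring in `C[C@:5]1(C(F)(F)F)[O:4][C:2](=[O:3])[CH:8]=[C:10](c2ccc(Cl)cc2)[O:6]1` holds six atoms: O6, C5, O4, C2, C8 and C10. C5 now bears two ring oxygens, the methyl group and the trifluoromethyl group, and it is drawn in one configuration. C2 is a carbonyl carbon with O3 outside the ring, and C10 bears O6, the aryl ring and a double bond to C8.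

On geometries from B3LYP-D3(BJ)/def2-SVP throughout: electronic energies in the gas phase, with barriers from the complex of the two partners. From the separated molecules this step's barrier at M06-2X/def2-TZVP reads 5.2 kcal/mol; they first bind to a complex 8.0 kcal/mol below them, and from that complex the barriers here are counted. From M06-2X/def2-TZVP to ωB97M-V/def2-TZVP this step's barrier goes from 13.2 kcal/mol to 11.7 kcal/mol: by -1.5 kcal/mol. Over 248 steps of the class, computed alike, that change has a median of -1.1 kcal/mol; its middle eight tenths run from -1.5 kcal/mol to -0.7 kcal/mol: this step lies at the lower edge of that span. The barrier at M06-2X/def2-TZVP with the class's median added came within 0.4 kcal/mol of the barrier at ωB97M-V/def2-TZVP in eight of ten or more of these steps: allow for as much on a next step of the class. This step's own sum, 12.1 kcal/mol, misses its barrier at ωB97M-V/def2-TZVP by 0.4 kcal/mol: within the allowance; with nothing added the two barriers lie 1.5 kcal/mol apart; this step is one of the 248 steps counted.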